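How high is the barrier for this step, `CCC(=O)c1cc[c:7]([N:6]=[N+:8]=[N-:9])[n:5]c1>>CCC(=O)c1cc[c:7]2[n:6][n:8][n:9][n:5]2c1`?

Start with the bonds. One bond has to be made, N5-N9, and as drawn none has to be broken. C7-N6 gains double-bond character in the same step, and N8-N9 belongs to the changing bonds as well.

Now read the reactant from the drawing. It is a pyridine ring with two substituents. On C7, the ring carbon next to the ring nitrogen N5, stands the azido group, a chain of three nitrogens: N6 is bonded to C7, N8 is the central atom with the formal plus charge, and N9 is the end atom with the formal minus charge. The propanoyl group stands on the ring carbon opposite C7, and none of its bonds changes.

Next, count along the atoms. N5 is bonded to C7, C7 to N6, N6 to N8, and N8 to N9. That path holds five atoms, so one new link between its two ends closes a five-membered ring of four nitrogens and one carbon, a tetrazole ring. In the product this ring is fused to the six-membered ring, and C7 and N5 belong to both. N5 now carries three ring bonds: to C7, to N9 and to the ring carbon on its other side. The product as drawn has no formal charges. No atom enters or leaves, so the product is an isomer of the reactant. What remains to ask is what it costs to get from the open chain to the closed ring.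

Energies are electronic, at B3LYP-D3(BJ)/def2-SVP; the barrier is counted from the minimum at the reactant end of the path; each number in a solvent rests on single points at the gas-phase geometries and is set against the gas phase; 0.5 kcal/mol or less counts as about the same. The calculation gives this ring closure a barrier of 20.7 kcal/mol in the gas phase. In the conductor-like model acetonitrile lowers the barrier by 1.3 kcal/mol and toluene lowers it by 0.6 kcal/mol. In SMD acetonitrile lowers the barrier by 2.2 kcal/mol and toluene lowers it by 1.3 kcal/mol. The two continuum models part most for acetonitrile: SMD gives a barrier 0.9 kcal/mol lower than the conductor-like model. By charge is meant the IAO charge. The labelled atoms are the ring nitrogen N5, the ring carbon C7 and the azido nitrogens N6, N8 and N9, and the bonds that change at them are N5-N9, which forms, C7-N6, which gains double-bond character, and N8-N9. At the transition state the labelled atoms bear 0.38 e less charge, signs aside, than at the reactant end of the path. Of every 100 steps computed alike whose labelled atoms bear over 0.10 e less charge, signs aside, at the transition state, acetonitrile in the conductor-like model lowers the barrier in 31, leaves it about the same in 36 and raises it in 33: this step is one of the 31 with the lower barrier; in SMD acetonitrile lowers this step's barrier.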